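Two molecules meet here: `C#[N+][CH2-]` and `C=CCC=C`. In the labelled form `[CH:1]#[N+:6][CH2-:9]`, N6 stands between two carbons: C1, which carries one hydrogen, and the methylene end C9. The labelled form of the diene is `C=CC[CH:3]=[CH2:8]`, and its reacting double bond is C3-C8. C8 is a bare methylene end. C3 carries one hydrogen and an allyl arm, whose own double bond stands one methylene group away from C3.

Which atoms can join? C1 and C9 are the two ends that can bond to the alkene, and each can go to either C3 or C8. That gives two ways to pair them. Path 2 is `[CH:1]#[N+:6][CH2-:9].C=CC[CH:3]=[CH2:8]>>C=CC[C@H:3]1[CH:1]=[N:6][CH2:9][CH2:8]1`. It forms C1-C3 and C9-C8. Path 1 is `[CH:1]#[N+:6][CH2-:9].C=CC[CH:3]=[CH2:8]>>C=CC[C@@H:3]1[CH2:9][N:6]=[CH:1][CH2:8]1`. It forms C1-C8 and C9-C3. In both paths, C3-C8 drops to a single bond and C1-N6 drops from a triple to a double bond.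

What do the two products look like? `C=CC[C@H]1C=NCC1` and `C=CC[C@H]1CC=NC1` are each a five-membered ring with one carbon-nitrogen double bond, and each keeps the allyl arm with its double bond. In the path 2 product, the ring carbon bearing the arm is bonded to the imine carbon and to a methylene group. In the path 1 product, that ring carbon is bonded to two methylene groups.

Which pairing would come with the lower barrier? The forecaster judged that an orbital match toward path 1 would be weak. The forecaster reasoned that C9 would have to sit over the allyl arm on its way to C3 in path 1. It reasoned that C9 would find only the bare methylene C8 in path 2. It thought that the bond from C1 to C3 would be long enough there for the arm to do no harm. It thought that the arm would sit comfortably beside the imine carbon of path 2. The forecaster expected that path 2 would have the lower barrier.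

Unless something else is named, an energy here is an electronic energy at ωB97M-V/def2-TZVP on geometries from B3LYP-D3(BJ)/def2-SVP in the gas phase and a barrier is counted from the separated molecules. On the two barriers, the blind forecast that path 2 would have the lower barrier does not hold: the barrier in electronic energy above the separated molecules at ωB97M-V/def2-TZVP//B3LYP-D3(BJ)/def2-SVP in the gas phase on path 1, 8.1 kcal/mol, and that on path 2, 8.2 kcal/mol, are about the same.

Set side by side, the barrier in electronic energy above the separated molecules at ωB97M-V/def2-TZVP//B3LYP-D3(BJ)/def2-SVP in the gas phase of path 2 and that of path 1 lie 0.1 kcal/mol apart, which counts as about the same. Path 1 and path 2 lie too close to name a winner.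

How far have the new bonds come at the two transition states? The charges are IAO charges and the bond orders are of Wiberg's kind, in the IAO basis, at B3LYP-D3(BJ)/def2-SVP. C1-C3 stands at 24% of its change in bond order at the transition state of path 2, and C9-C8 stands at 25% of its change in bond order. At the transition state of path 2, C9-C8 and C1-C3 are about equally far along. C1-C8 stands at 25% of its change in bond order at the transition state of path 1, and C9-C3 stands at 25% of its change in bond order. C1-C8 and C9-C3 are about equally far along at the transition state of path 1. The transition state is early in both paths.

Where does the charge sit at these two saddle points? The two paths are about the same in the charge on C1 and the charge on C9, all at the transition state. Turning to C8 and C3, path 2 shows a charge of -0.32 e on C8 at the transition state of path 2 and a charge of -0.12 e on C3. Path 1 has a charge of -0.29 e on C8 at the transition state of path 1 and a charge of -0.16 e on C3.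

What do the two products come to, measured from the starting molecules? The reaction energy in electronic energy between the separate, relaxed molecules of the two sides at ωB97M-V/def2-TZVP//B3LYP-D3(BJ)/def2-SVP in the gas phase on path 1, -77.1 kcal/mol, and that on path 2, -76.4 kcal/mol, are about the same.

One more comparison of barriers remains. The barrier in electronic energy above the separated molecules at B3LYP-D3(BJ)/def2-SVP in the gas phase on path 1, 5.3 kcal/mol, and that on path 2, 5.5 kcal/mol, are about the same.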